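`[CH:2]#[N+:7][NH-:1].C1CC[C:9](C2OCCO2)=[CH:6]C1`

Let us take this one from the board, and start with what sits where. On the left you have a molecule of three heavy atoms: C2 carries one hydrogen and a triple bond to N7, N7 carries a formal positive charge, and N1, joined to N7, carries one hydrogen and a formal negative charge. On the right you have a cyclohexene whose double bond runs between C6 and C9. What sits on those two carbons? C6 carries a hydrogen and a methylene of the carbon ring. C9 carries a methylene of that ring too, and in place of a hydrogen it bears a carbon of a second ring. That second ring holds five atoms, two of them oxygen, and both oxygens are bonded to the carbon that joins the two rings.

Here is the reaction as drawn: `[CH:2]#[N+:7][NH-:1].C1CC[C:9](C2OCCO2)=[CH:6]C1>>C1CC[C@:9]2(C3OCCO3)[NH:1][N:7]=[CH:2][C@@H:6]2C1`. The step drawn here, read from left to right, is a 1,3-dipolar cycloaddition of a nitrile imine to an alkene.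

Now read the bonds off the drawing. Two bonds form: C2-C6 and N1-C9. You can see which end goes where: C2, with its hydrogen, is joined to C6, and N1 is joined to C9, the carbon that bears the oxygen ring. C6-C9 drops to a single bond. The link between C2 and N7 is triple on the left and double on the right. A new ring closes through C2, N7, N1, C9 and C6. N1 and C2 each keep their hydrogen, and the formal charges are gone from the drawing on the right.

For the walk along the path, unless the sentence names something else, read every energy as electronic energy at B3LYP-D3(BJ)/def2-SVP in the gas phase and every barrier as measured from the complex of the two partners. Likewise, the bond orders are of Wiberg's kind, in the IAO basis and the charges are IAO charges.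

Take C2-C6 and N1-C9 and keep your eye on those two pairs of atoms. Once 25% of the stretch of the path in which the bonds change lies behind, the electronic energy at B3LYP-D3(BJ)/def2-SVP in the gas phase has come to 16.1 kcal/mol above the complex of the two partners; C2-C6 measures 2.43 Å (bond order 0.18), N1-C9 measures 2.41 Å (0.15).

Where does the transition state lie? 34% of the stretch of the path in which the bonds change lies before the transition state.

How high is it? The calculation gives a barrier that comes to 17.0 kcal/mol in electronic energy above the complex of the two partners at B3LYP-D3(BJ)/def2-SVP in the gas phase. Beside it stands a barrier that comes to 17.8 kcal/mol in electronic energy above the complex of the two partners at ωB97M-V/def2-TZVP//B3LYP-D3(BJ)/def2-SVP in the gas phase.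

Is this transition state early or late? Early or late is judged here by the bond orders: on average the two forming bonds have come 26% of their way at the transition state (early under 40%, late over 60%), which makes it early; the place on the way, in per cent of the stretch, is a second measure. The path has a single stage.

Take C2-C6 and N1-C9 once more, on the other side of the transition state. Once 75% of the stretch of the path in which the bonds change lies behind, the electronic energy at B3LYP-D3(BJ)/def2-SVP in the gas phase has come to 9.7 kcal/mol below the complex of the two partners; C2-C6 measures 1.81 Å (bond order 0.84), N1-C9 measures 1.94 Å (0.71). The path goes on beyond the point at 75% of that stretch: the energy there is still 42.3 kcal/mol above the minimum at the product end of the path. The calculation finds a reaction energy that comes to -52.0 kcal/mol in electronic energy between the minima at the two ends of the path at B3LYP-D3(BJ)/def2-SVP in the gas phase.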